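If I take this one step to other levels of theory, how far does the barrier differ from level to level?

Let us begin with the ring of atoms in which the bonds change. At the saddle point the reacting atoms form a ring of five atoms, and the drawn step names them: `C[CH:2]=[N+:5]=[N-:4].C1COC([C:9]#[CH:1])O1>>C[C@@H:2]1[N:5]=[N:4][CH:1]=[C:9]1C1OCCO1`

The step drawn here, read from left to right, is a 1,3-dipolar cycloaddition of a diazo compound to an alkyne.

Read the drawing slowly, from the left. C2 carries a methyl group and one hydrogen, and a double bond joins it to N5. N5 is joined in turn to N4; N5 bears the formal positive charge and N4 the formal negative one. In the other partner, C9 and C1 share a triple bond. C1 carries a hydrogen, and C9 carries a ring with two oxygen atoms. Now look at the right-hand side. Two bonds form: C2-C9 is one new bond, and N4-C1 is the other. As drawn, C2-N5 drops to a single bond, and C9-C1 drops to a double bond. C2 ends up as a stereocentre in the new ring, still carrying its methyl group.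

The saddle point and the minima on both sides were optimised at B3LYP-D3(BJ)/def2-SVP. Every other level here is a single point on those structures: the atoms stay where they were, and only the level is new. That leaves two open questions for you. What does each other level do to the barrier? And how high is the barrier at each of them?

To start with the convention for the energies, the level is B3LYP-D3(BJ)/def2-SVP in the gas phase, the energies are given in electronic energy and a barrier is counted from the complex of the two partners, unless something else is named.

Take the other levels one at a time, beginning with M06-2X/6-31G(d). Set against B3LYP-D3(BJ)/def2-SVP, M06-2X/6-31G(d)//B3LYP-D3(BJ)/def2-SVP moves the barrier, counted from the complex of the two partners, by 0.6 kcal/mol: the two values count as about the same; both barriers are in electronic energy in the gas phase.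

The next single point is ωB97M-V/def2-TZVP. Set against B3LYP-D3(BJ)/def2-SVP, ωB97M-V/def2-TZVP//B3LYP-D3(BJ)/def2-SVP raises the barrier, counted from the complex of the two partners, by 1.5 kcal/mol; both barriers are in electronic energy in the gas phase.

The remaining single point is ωB97X-D/def2-TZVP. Set against B3LYP-D3(BJ)/def2-SVP, ωB97X-D/def2-TZVP//B3LYP-D3(BJ)/def2-SVP raises the barrier, counted from the complex of the two partners, by 3.6 kcal/mol; both barriers are in electronic energy in the gas phase.

Now for the barriers themselves, in the same order of levels. Keeping the structures of the saddle point and of the minima on both sides as B3LYP-D3(BJ)/def2-SVP gave them, the barrier in electronic energy above the complex of the two partners in the gas phase is 13.8 kcal/mol at B3LYP-D3(BJ)/def2-SVP, 14.4 kcal/mol at M06-2X/6-31G(d), 15.3 kcal/mol at ωB97M-V/def2-TZVP and 17.4 kcal/mol at ωB97X-D/def2-TZVP.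

You may also want the energy of the whole step, from the open partners' complex through to the closed ring. The geometry's own level gives a -53.6 kcal/mol reaction energy in electronic energy between the minima at the two ends of the path at B3LYP-D3(BJ)/def2-SVP in the gas phase. The first single point brings a -59.9 kcal/mol reaction energy in electronic energy between the minima at the two ends of the path at M06-2X/6-31G(d)//B3LYP-D3(BJ)/def2-SVP in the gas phase. The second brings a -57.8 kcal/mol reaction energy in electronic energy between the minima at the two ends of the path at ωB97M-V/def2-TZVP//B3LYP-D3(BJ)/def2-SVP in the gas phase. The third brings a -56.7 kcal/mol reaction energy in electronic energy between the minima at the two ends of the path at ωB97X-D/def2-TZVP//B3LYP-D3(BJ)/def2-SVP in the gas phase.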